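`C[SiH:3](C)[C:8](c1ccc(F)cc1)=[O:7]`

Start with the neighbours. Si3 holds two methyl groups and one hydrogen, and it sits directly on C8. C8 also carries a phenyl ring with fluorine para to it, plus the double bond to O7. O7 has no other partner on the left side.

The step as drawn: `C[SiH:3](C)[C:8](c1ccc(F)cc1)=[O:7]>>C[SiH:3](C)[O:7][C:8]c1ccc(F)cc1`.

As drawn, from left to right, this step is a 1,2-shift of silicon from carbon to oxygen in an acylsilane.

Reading the two sides against each other, Si3-O7 forms and Si3-C8 breaks. C8-O7 drops to a single bond. On the right, O7 stands between Si3 and C8, and C8 has two bonds, one to O7 and one to the ring. The methyl groups and the hydrogen stay on Si3 on both sides.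

What should that cost? The forecaster reasoned that oxophilic silicon would pay back a good share of breaking the silicon-carbon bond and the carbonyl pi bond. It expected the step to stay clearly uphill since a ketone turns into a divalent carbon. The forecaster judged that donation from O7 and conjugation with the ring would make this cheaper than the same change in an ordinary ketone. The forecaster pictured silicon bridging C8 and O7 at the saddle point. It mistakenly expected the migrating group to move with its electrons toward oxygen, whereas in such a shift the silicon-carbon bonding pair stays on carbon and an oxygen lone pair makes the new bond. On the forecaster's picture, the barrier should then lie above the product but not far above it. The forecaster thought that rehybridizing the carbonyl and stretching the silicon-carbon bond would set its height.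

Now the energies, convention first: unless the sentence names something else, read every energy as electronic energy at ωB97M-V/def2-TZVP on geometries from B3LYP-D3(BJ)/def2-SVP in the gas phase and every barrier as measured from the reactant at its lowest located minimum.

The calculation gives the step a barrier of 28.6 kcal/mol at ωB97M-V/def2-TZVP//B3LYP-D3(BJ)/def2-SVP in the gas phase, in electronic energy, above the reactant at its lowest located minimum.

On the climb itself, the blind forecast of 30.0 kcal/mol for the barrier in electronic energy above the reactant at its lowest located minimum at ωB97M-V/def2-TZVP//B3LYP-D3(BJ)/def2-SVP in the gas phase was 1.4 kcal/mol too high, which counts as a hit.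

How much hangs on the method? Keeping the structures of the saddle point and of the minima on both sides as B3LYP-D3(BJ)/def2-SVP gave them, the barrier in electronic energy above the reactant at its lowest located minimum in the gas phase is 35.8 kcal/mol at B3LYP-D3(BJ)/def2-SVP, 32.8 kcal/mol at M06-2X/6-311+G(d,p), 31.2 kcal/mol at PBE0-D3(BJ)/def2-TZVP, 35.3 kcal/mol at ωB97X-D/6-311+G(d,p) and 28.6 kcal/mol at ωB97M-V/def2-TZVP.

Next, each shift against the method that made the geometries. First, going from B3LYP-D3(BJ)/def2-SVP to M06-2X/6-311+G(d,p)//B3LYP-D3(BJ)/def2-SVP, in electronic energy in the gas phase, lowers the barrier, counted from the reactant at its lowest located minimum, by 3.0 kcal/mol. Then, going from B3LYP-D3(BJ)/def2-SVP to PBE0-D3(BJ)/def2-TZVP//B3LYP-D3(BJ)/def2-SVP, in electronic energy in the gas phase, lowers the barrier, counted from the reactant at its lowest located minimum, by 4.6 kcal/mol. Lastly, going from B3LYP-D3(BJ)/def2-SVP to ωB97X-D/6-311+G(d,p)//B3LYP-D3(BJ)/def2-SVP, in electronic energy in the gas phase, moves the barrier, counted from the reactant at its lowest located minimum, by 0.5 kcal/mol: the two values count as about the same.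

Now to where the step leads. The path closes with a reaction energy of 23.4 kcal/mol at ωB97M-V/def2-TZVP//B3LYP-D3(BJ)/def2-SVP in the gas phase, in electronic energy, between the minima at the two ends of the path. Its balance stands at a reaction energy of 23.4 kcal/mol at ωB97M-V/def2-TZVP//B3LYP-D3(BJ)/def2-SVP in the gas phase, in electronic energy, between the reactant and the product, each at its lowest located minimum. The calculation also reports a reaction energy of 30.2 kcal/mol at B3LYP-D3(BJ)/def2-SVP in the gas phase, in electronic energy, between the minima at the two ends of the path. The blind forecast of 20.0 kcal/mol for the reaction energy in electronic energy between the reactant and the product, each at its lowest located minimum at ωB97M-V/def2-TZVP//B3LYP-D3(BJ)/def2-SVP in the gas phase was 3.4 kcal/mol too low.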